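`CN(C)[C:3]([S:1][CH2:4][CH:2]=[CH2:9])=[CH2:8]`

Two bonds carry this rearrangement: C8-C9 has to be made and S1-C4 has to be broken. Everything that follows is an attempt to find out how the molecule manages that, and at what price.

The starting structure is `CN(C)[C:3]([S:1][CH2:4][CH:2]=[CH2:9])=[CH2:8]`. Sulfur S1 links two fragments. On one side stands C3, which bears the dimethylamino group and a double bond to the methylene end C8. On the other side stands the allyl chain, with C4 attached to sulfur, then C2, then the terminal methylene C9. The product is `CN(C)[C:3](=[S:1])[CH2:8][CH2:9][CH:2]=[CH2:4]`. There C8-C9 is a new bond and S1-C4 is lost. The remaining four bonds of the chain change their order. C3-S1 rises to a double bond and C4-C2 rises to a double bond. C8-C3 drops to a single bond and C2-C9 drops to a single bond. Counting round from S1 through C3, C8, C9, C2 and C4 gives the reacting atoms a ring of six atoms at the transition state, and the optimised structure has it as a chair.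

The drawings leave several things open. How high is the barrier? Where along the path does the transition state lie? How do C8-C9 and S1-C4 stand at given points of the path? Does the path hold an intermediate?

Two conventions have to be fixed, or the numbers mean nothing. The one concerns energies: unless something else is named, an energy here is an electronic energy at B3LYP-D3(BJ)/def2-SVP in the gas phase, and a barrier is counted from the minimum at the reactant end of the path. The other concerns bonding: by bond order is meant the Wiberg bond order in the IAO basis.

Start at the reactant end of the stretch and look at the gap between the two methylene carbons and at the sulfur-carbon link. In the calculation, at 2% of the stretch of the path in which the bonds change the electronic energy at B3LYP-D3(BJ)/def2-SVP in the gas phase is 6.4 kcal/mol above the minimum at the reactant end of the path, with C8-C9 at 2.78 Å (bond order 0.05), S1-C4 at 1.91 Å (0.90).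

The next thing to know is the position of the top. On this path the transition state lies at 46% of the stretch of the path in which the bonds change. A sceptic asks whether that position is also a statement about the bonds, and here judged by how far the bond changes have come, the transition state is central.

What can be said about each of the two bonds taken alone? For the new carbon-carbon link, C8-C9 reaches half of its change at 53% of the stretch of the path in which the bonds change. For the link to sulfur, S1-C4 reaches half of its change at 48% of that stretch.

Is there a resting place anywhere on the way? The computed profile settles that: the path runs in one stage.

Now go past the top and look at the same two distances again, with the energy beside them. On the product side, at 76% of the stretch of the path in which the bonds change the electronic energy at B3LYP-D3(BJ)/def2-SVP in the gas phase is 4.2 kcal/mol above the minimum at the reactant end of the path, with C8-C9 at 1.79 Å (bond order 0.82), S1-C4 at 2.52 Å (0.17).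

That leaves the price. The path's own top corresponds to a 17.4 kcal/mol barrier in electronic energy above the minimum at the reactant end of the path at B3LYP-D3(BJ)/def2-SVP in the gas phase. One model alone is thin ground for an energy, and a second evaluation on the same geometries yields a 24.3 kcal/mol barrier in electronic energy above the minimum at the reactant end of the path at ωB97M-V/def2-TZVP//B3LYP-D3(BJ)/def2-SVP in the gas phase.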